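On seeing `C=O` next to `N/C=N\C=O`, the forecaster thought of a formyl group handed over from nitrogen to oxygen inside a small ring. What the drawn structures require can be read off the product `N/C=[N:7]/[CH2:9][O:4][CH:6]=O`. C9-N7 forms and C6-O4 forms. C6-N7 breaks. C9-O4 drops to a single bond. The reacting atoms N7, C9, O4 and C6 make a ring of four at the transition state.

The forecaster reasoned that a ring of this kind should be costly to reach. It thought that the polarity of the two partners would ease the cost. In the forecaster's view N7 should be a good nucleophile toward C9, and the amino group was thought to add to the basicity of its lone pair. The forecaster argued that O4 would take on alkoxide character as N7 turned partly positive, and that O4 would then be well placed to attack C6. The formyl carbon C6 was expected to tolerate a geometry close to tetrahedral. The forecaster also reasoned that the C6-N7 bond would be weakened, since the lone pair on N7 was mistakenly thought to be shared between two pi systems; in the reactant it lies in the plane of the imine, orthogonal to the imine's pi bond. From all this the forecaster concluded that the barrier should sit below that of a purely hydrocarbon process of the same ring size. For the geometry, the forecaster pictured C6 sitting between N7 and O4 with both bonds partial, so it expected the breaking bond to be clearly stretched. The forecaster judged the bond from carbonyl carbon to nitrogen and the one to oxygen to be of like strength, so the transition state should be central.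

The RGD1 data set reports no path followed from this saddle point at a DFT level; it assigned the saddle point to this reaction with a trained classifier. The saddle point and the energies are the set's: electronic energies at B3LYP-D3/TZVP in the gas phase, each side as the set optimised it, each molecule on its own. Ours, at B3LYP-D3(BJ)/def2-SVP on the set's geometries, are the bond orders (Wiberg, IAO basis) and the IAO charges.

The geometry of the ring comes before the energies. At the formyl carbon the optimised saddle point has C6-O4 at 1.98 Å at the transition state. On that contact: the forecast of 1.95 Å for C6-O4 came out 0.03 Å too short, which counts as a hit. The bond that has to go is found as C6-N7 at 1.51 Å. The forecast of 1.85 Å for C6-N7 came out 0.34 Å too long. The remaining new bond of the ring appears as C9-N7 at 1.53 Å.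

Bond orders show how much of each change is in place at the saddle point. In shares, C9-N7 has made 80% of its change in bond order, while C6-O4 has made 31% of its change in bond order. For the breaking bond, C6-N7 has made 29% of its change in bond order. Over the set, the three forming and breaking bonds have made 47% of their change in bond order on average. As to where the saddle point sits: the blind forecast that the transition state would be central holds: the transition state is central.

Now the energies. For the whole step the calculation gives a reaction energy that comes to -17.1 kcal/mol. The way back has a reverse barrier above the product that comes to 41.2 kcal/mol. In the forward direction there is a 24.2 kcal/mol barrier above the separate reactants. For this height, the blind forecast of 32.0 kcal/mol for the barrier came out 7.8 kcal/mol too high.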